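Reading `CC(=O)OC[C:4](COC(C)=O)=[O+:5][O-:8].[OH2:9]>>CC(=O)OC[C:4](COC(C)=O)([O:5][OH:8])[OH:9]`, the bonds to make are C4-O9 and O8-H9, and the bond to break is O9-H9. The step drawn here, read from left to right, is an addition of the O-H bond of a single water or alcohol molecule across a carbonyl oxide, computed in the gas phase. The carbonyl oxide is `CC(=O)OC[C:4](COC(C)=O)=[O+:5][O-:8]`: a three-atom chain of C4, O5 and O8, with C4 doubly bonded to O5, O5 carrying the formal positive charge, and O8, singly bonded to O5, carrying the formal negative charge. C4 has no hydrogen. Its two remaining bonds go to two identical methylene carbons, and each of these carries an oxygen that belongs to an acetate ester. The partner is water, `[OH2:9]`, with O9 as its oxygen and H9 as the one of its two hydrogens that moves. H9 leaves O9 and passes to O8, and O9 stays on as a hydroxyl group on C4. C4-O5 drops to a single bond. The product, `CC(=O)OC[C:4]([OH:9])(COC(C)=O)[O:5][OH:8]`, is one neutral molecule with no formal charges. C4 carries four single bonds: to O9, to O5 and to the two methylene carbons. O5 is bonded to O8, and O8 ends in H9: a hydroperoxy group on C4.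

The energies are electronic, in the gas phase; the two levels differ in how the energy is computed, not in the structures: the geometries are those of B3LYP-D3(BJ)/def2-SVP; by reaction energy is meant the difference between the separate, relaxed molecules of the two sides. For this step the calculation gives a reaction energy of -51.8 kcal/mol at M06-2X/def2-TZVP and of -49.8 kcal/mol at ωB97M-V/def2-TZVP: the reaction energy shifts by +2.0 kcal/mol. For this class (95 counted steps), the median shift is +1.6 kcal/mol, with eight of ten between +0.5 kcal/mol and +2.2 kcal/mol; among those counted, this step lies inside that span. With a further step of this class in hand, the reaction energy at ωB97M-V/def2-TZVP is estimated as the one at M06-2X/def2-TZVP plus 1.6 kcal/mol, usually to within 1.1 kcal/mol (how far that span reaches from its median); such a margin covers the move from one level to the other and says nothing of the error left at the second. For this step the rule yields -51.8 kcal/mol plus 1.6 kcal/mol, that is -50.2 kcal/mol; at ωB97M-V/def2-TZVP the calculation gives -49.8 kcal/mol, a gap of 0.4 kcal/mol, inside the margin.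

How often such an estimate holds was counted on some computed cases of the class; for further cases it may hold less often.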